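`Cc1ccc(/[CH:3]=[S+:8]/[O-:1])cc1.FC(F)(F)[C:5]#[CH:4]`

The ring of atoms in which the bonds change is made up of five atoms, C3, S8, O1, C4 and C5, and it is assembled across two molecules in the reaction `Cc1ccc(/[CH:3]=[S+:8]/[O-:1])cc1.FC(F)(F)[C:5]#[CH:4]>>Cc1ccc([C@H:3]2[S:8][O:1][CH:4]=[C:5]2C(F)(F)F)cc1`. Three of these atoms belong to `Cc1ccc(/[CH:3]=[S+:8]/[O-:1])cc1`. There C3 carries one hydrogen and a benzene ring with a methyl group para to C3, and a double bond joins C3 to S8. S8 in turn holds O1, a terminal atom, and the drawing places a formal positive charge on S8 and a formal negative charge on O1. The aryl group stands trans to O1 across the double bond. The remaining two atoms belong to `FC(F)(F)[C:5]#[CH:4]`, a small molecule with a triple bond at its end. C4 carries the hydrogen, and C5 carries the trifluoromethyl group, the one substituent on the triple bond apart from that hydrogen.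

Two bonds form. C3-C5 forms between the aryl-bearing carbon and the carbon that holds the trifluoromethyl group, and O1-C4 forms between the terminal oxygen and the hydrogen-bearing carbon. C3-S8 drops to a single bond, and C5-C4 drops to a double bond. S8-O1 is drawn as a single bond on both sides of the arrow, and the formal charges are gone from the drawn product. That product is `Cc1ccc([C@H:3]2[S:8][O:1][CH:4]=[C:5]2C(F)(F)F)cc1`, which keeps every atom of both molecules. Its ring has five atoms and runs from C3 through S8, O1, C4 and C5 back to C3, with sulfur and oxygen as neighbours. C3 is now a saturated ring carbon, drawn as one enantiomer, and it still carries its hydrogen and the aryl group with its methyl group. The trifluoromethyl group stays on C5, next to C3, and the hydrogen stays on C4, next to O1. The ring's one double bond lies between C4 and C5.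

49 reactions that we have computed ourselves make up a card of this reaction's class: each, as drawn, a 1,3-dipolar cycloaddition of a sulfine (a thiocarbonyl oxide) to an alkyne, each with a path that joins its two ends; all of them are computed here along the path that bonds the substituted carbon of the alkyne to the carbon end of the dipole, and vary in the group trans to the oxygen on the thiocarbonyl S-oxide's hydrogen-bearing carbon and in the group on the triple bond; the same holds of this reaction, which is not one of them. At ωB97M-V/def2-TZVP//B3LYP-D3(BJ)/def2-SVP in the gas phase, all energies are electronic; a barrier counts from the separated molecules. On the card the middle eight tenths of the barriers run from 14.8 kcal/mol to 23.4 kcal/mol, around a median of 16.8 kcal/mol: that median is the estimate for this reaction. Tried on its own members, each left out in turn, the median of the others misses the calculated barrier by 2.6 kcal/mol on the mean; 53% of these estimates lie within two kcal/mol. Calculated, this reaction's barrier is 14.3 kcal/mol. This barrier lies under the lower end of the span in which eight of ten of the card's barriers lie. At 2.5 kcal/mol too high, the estimate's miss is about as large as the card's mean error of 2.6 kcal/mol. At the saddle point, for C3-C5 eight of ten of the card's reactions have 2.29 Å to 2.43 Å; their median, the estimate, is 2.35 Å, and the calculation gives 2.36 Å, 0.01 Å from it; for O1-C4 eight of ten of the card's reactions have 1.92 Å to 2.09 Å; their median, the estimate, is 2.02 Å, and the calculation gives 2.01 Å, 0.01 Å from it. C3-C5 is the longer of the two forming bonds in the card's estimate and in the calculation alike. By how far its bonds have changed, this is an early transition state.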